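At the reactant end of the path, before any bond has started to change, the molecule is `[N-]=[N+]=Nc1cc(-c2ccoc2)ccn1`, and the whole step as drawn is `c1cc(-c2cc[n:6][c:4]([N:9]=[N+:8]=[N-:7])c2)co1>>c1cc(-c2cc[n:6]3[n:7][n:8][n:9][c:4]3c2)co1`. As drawn, from left to right, this step is an azide-tetrazole ring closure.

One molecule goes in and one comes out, with the same atoms in both. The reactant holds two rings joined by a single carbon-carbon bond: a pyridine ring and a furan ring. The pyridine ring has six atoms, five carbons and the ring nitrogen N6. C4 is the ring carbon directly next to N6, and it carries the azide group, an unbranched chain of three nitrogens. N9 sits on C4, N8 is the middle atom and N7 is the open end of the chain. The chain is drawn with two double bonds, a formal plus charge on N8 and a formal minus charge on N7.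

Around the reacting atoms, N6 carries no substituent, and its other ring neighbour is a carbon bearing hydrogen. The other ring neighbour of C4 is also a carbon bearing hydrogen. The next carbon along, straight across the pyridine ring from N6, carries the furan ring. The furan is attached through a carbon one atom removed from its oxygen. So the furan ring sits on the pyridine ring, away from the azide and from N6, with one ring carbon between its point of attachment and C4.

Now the product end. N7 is bonded to N6, and N6-N7 is the one new bond of the step. No bond breaks. A five-membered ring closes through N6, N7, N8, N9 and C4, made of four nitrogens and one carbon. This new ring shares the atoms C4 and N6 with the six-membered ring, and N6 now has three ring neighbours. The product is drawn with no formal charges and has three rings. Two further bonds change in the computed bond orders, C4-N9 upward and N8-N7 downward. The furan ring and its link to the pyridine ring are drawn alike at both ends.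

Counted from the minimum at the reactant end of the path, the energies are electronic, at B3LYP-D3(BJ)/def2-SVP in the gas phase; how far a bond has come is measured by the share made of its change in Wiberg bond order from end to end of the path. 20.4 kcal/mol is the barrier, +1.1 kcal/mol the reaction energy. The saddle point has N6-N7 at 1.98 Å (bond order 0.44). The 382 steps of its class, computed alike, have a median of 36% for how far the forming bond has come at the saddle point, and eight of ten lie between 23% and 39%; here it is 37%: this step lies inside that span. Halved at the median of their reaction energies, +0.9 kcal/mol, these steps show a median of 25% at the saddle points of the half with the lower reaction energies and of 38% in the other half: in this class the bonds have come less far at the saddle points of the steps with the lower reaction energies; this step is of the half with the higher reaction energies. Three classes, computed alike and ordered by their median reaction energies, each with that median and, behind it, the median of how far the bonds have come at its saddle points: 57 steps of the kind a 1,3-dipolar cycloaddition of an azomethine imine to an alkyne: -58.7 kcal/mol, 24%; 434 steps of the kind a 1,3-dipolar cycloaddition of an azide to an alkene: -21.0 kcal/mol, 35%; this step's own class, 382 steps: +0.9 kcal/mol, 36%. In this step's class the bonds have come within 13 points of the class's median in eight of ten or more of the steps: so much to allow for on a next step of the class; less far the lower that next step's reaction energy. B3LYP-D3(BJ)/def2-SVP puts this step's reaction energy too high: on the same geometries ωB97M-V/def2-TZVP gives -4.4 kcal/mol. In electronic energy the step is therefore downhill, not uphill. At ωB97M-V/def2-TZVP the median reaction energy for this step's class would be about -5 kcal/mol in place of +0.9 kcal/mol, so over half of the steps counted for it are downhill, not uphill.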